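Read the groups off the drawing: `O=C1[C@@H](C[CH:3]=[CH2:4])C[C@]2(O)C[C@H](C(C)(C)O)OC2=C1.C1CC(CCC1)[C:7]#[N+:2][O-:9]>>C([C@H]1C[C@@]2(O)C(O[C@H](C2)C(O)(C)C)=CC1=O)[C@@H:3]1[O:9][N:2]=[C:7]([CH2:4]1)C1CCCCC1`. C3 and C4 are the two alkene carbons of the allyl chain of the substrate. C4 is a terminal methylene end. C3 bears one hydrogen and the methylene that ties the chain to the ring carbon next to the ketone. C7 is the nitrile oxide carbon of the partner, and it bears the cyclohexyl group. C7 is bound to N2, and N2 is bound to O9, which carries the formal negative charge.

The reaction is a cycloaddition of a nitrile oxide to a terminal alkene.

Which bonds have to change? C4-C7 forms, and C3-O9 forms. C4-C3, a double bond in the substrate, becomes single. C7-N2 is drawn as a triple bond in the reactant and as a double bond in the product. The product holds a new five-membered ring that contains one nitrogen and one oxygen.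

What should the structures lead one to anticipate? The forecaster was shown the drawings, the changing bonds, the method and what was asked, and no number. The forecaster expected C4-C7 to be the shorter forming bond because C7 should overlap well with the terminal carbon C4. It reasoned that C3-O9 should be the longer one because the substituted C3 would hold back and the oxygen would be reluctant to commit.

What of the barrier? The forecaster judged it from the intrinsic electronic barrier of nitrile oxide additions to simple alkenes. It reasoned that the polar substrate could bind the nitrile oxide at its oxygen through the hydroxyl groups and the enone. It expected that contact to be partly given up at the transition state, and it thought the barrier should come out somewhat above the value for the separated partners. The neural network potential OrbMol v2 supplied energies and geometries. The potential was trained to match ωB97M-V with def2-TZVPD. A small network taught on like steps at the potential's target DFT level corrected geometries and energies alike.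

Which geometry does the calculation find? The transition state shows C4-C7 of length 2.13 Å and C3-O9 at 2.27 Å. The guess of 2.23 Å for C4-C7 ended up 0.10 Å too long. On the carbon-oxygen distance, the forecast of 2.40 Å for C3-O9 lay 0.13 Å too long.

GFN2-xTB provided both the charges and the Wiberg bond orders. For the new bonds the optimised structure has C4-C7 with a bond order of 0.29 at the saddle and C3-O9 with a bond order of 0.21. At the transition state the alkene and nitrile oxide bonds stand at C4-C3 with a bond order of 1.65, C7-N2 with a bond order of 2.09 and N2-O9 with a bond order of 1.36. The product shows a C4-C7 length of 1.51 Å at the path's end and a C3-O9 distance of 1.45 Å in the path's last minimum.

How high is the climb? Counting starts at the two partners' complex, in gas-phase electronic energy. The computation gives an activation barrier of 22.9 kcal/mol. The blind forecast of 14.0 kcal/mol for the barrier came out 8.9 kcal/mol too low. The start is one located arrangement of the partners, in one conformer, which need not be the lowest.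

And where does the step stand once the ring is closed? The answer is an energy change of -34.9 kcal/mol from the first minimum to the last.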